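I start from what is drawn: `C[c:3]1nc[cH:1][n:4][n:8]1.C1CC1[C:7]#[CH:5]>>C[c:3]1nc[cH:1][cH:5][c:7]1C1CC1.[N:4]#[N:8]`. C3 carries the methyl group and is bonded to N8. C1 carries a hydrogen and is bonded to N4. On the other partner, C7 carries the cyclopropyl ring and C5 is the terminal carbon with its hydrogen. Two bonds must form, C3-C7 and C1-C5. Two bonds must break, C3-N8 and N4-C1. N8 and N4 end up as dinitrogen.

What is open? How high is the saddle point? Which of its several numbers do I call the barrier? From which zero do I count?

As drawn, from left to right, this step is a Diels-Alder reaction of a triazine or pyridazine with an alkyne in which dinitrogen leaves in the same kinetic step. From the saddle point the path followed at this level leads down to the aromatic ring and dinitrogen and passes the bicyclic adduct's geometry without stopping at a minimum.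

I work in one setting: the setting, unless another is named: electronic energy, ωB97M-V/def2-TZVP//B3LYP-D3(BJ)/def2-SVP, the gas phase, with a barrier measured from the separated molecules. The saddle point stands at a barrier of 24.7 kcal/mol at ωB97M-V/def2-TZVP//B3LYP-D3(BJ)/def2-SVP in the gas phase, in electronic energy, above the separated molecules.

Now I walk up the kinds of energy, one rung at a time. The next rung gives a barrier of 25.7 kcal/mol at ωB97M-V/def2-TZVP//B3LYP-D3(BJ)/def2-SVP in the gas phase, in electronic energy with zero-point energy, above the separated molecules. The enthalpy of activation is the difference in enthalpy between the saddle point and the starting point, with zero-point and thermal energy included. I write down a barrier of 25.0 kcal/mol at ωB97M-V/def2-TZVP//B3LYP-D3(BJ)/def2-SVP in the gas phase, in enthalpy, above the separated molecules. Then I reach free energy and note a barrier of 39.0 kcal/mol at ωB97M-V/def2-TZVP//B3LYP-D3(BJ)/def2-SVP in the gas phase, in free energy (harmonic, 1 atm), above the separated molecules. Treating the low modes separately, I get a barrier of 39.4 kcal/mol at ωB97M-V/def2-TZVP//B3LYP-D3(BJ)/def2-SVP in the gas phase, in free energy (low modes after Grimme, 1 atm), above the separated molecules. The standard state is the last switch. I take a barrier of 37.1 kcal/mol at ωB97M-V/def2-TZVP//B3LYP-D3(BJ)/def2-SVP in the gas phase, in free energy (harmonic, 1 M), above the separated molecules. With both switches thrown, I have a barrier of 37.5 kcal/mol at ωB97M-V/def2-TZVP//B3LYP-D3(BJ)/def2-SVP in the gas phase, in free energy (low modes after Grimme, 1 M), above the separated molecules.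

Now the zero. The two partners also form a complex, and I count from that minimum next. The calculation puts the saddle point at a barrier of 30.0 kcal/mol at ωB97M-V/def2-TZVP//B3LYP-D3(BJ)/def2-SVP in the gas phase, in electronic energy, above the complex of the two partners. I keep that zero, turn to free energy and read a barrier of 33.1 kcal/mol at ωB97M-V/def2-TZVP//B3LYP-D3(BJ)/def2-SVP in the gas phase, in free energy (harmonic, 1 M), above the complex of the two partners.

How far apart do the two zeros lie? Counted from the complex of the two partners the barrier in electronic energy at B3LYP-D3(BJ)/def2-SVP in the gas phase is 8.1 kcal/mol higher than counted from the separated molecules. One caution: in a basis of this size each partner borrows the other's basis functions once the two are close, which lowers the complex and the transition state by a few kcal/mol against the separated molecules (basis-set superposition).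

Where does the step lead? I now look at the two ends of the path.

The path shows a reaction energy of -91.6 kcal/mol at B3LYP-D3(BJ)/def2-SVP in the gas phase, in electronic energy, between the minima at the two ends of the path.

It also shows a reaction energy of -95.3 kcal/mol at ωB97M-V/def2-TZVP//B3LYP-D3(BJ)/def2-SVP in the gas phase, in electronic energy, between the minima at the two ends of the path.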